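A: The forecaster could see the structures, the bonds that change, the level, the medium and what was asked. It could see no number of the calculation.

B: Then show me what it had.

A: The step is drawn as `c12ccc(Cl)cc1nc(NC(=O)c1cc(Br)cc([c:1]1[O-:7])Br)o2.C(=O)(NC)[CH2:5][Cl:9]>>c1(Br)cc(C(=O)Nc2nc3c(o2)ccc(Cl)c3)[c:1](c(Br)c1)[O:7][CH2:5]C(NC)=O.[Cl-:9]`. The step is a substitution of halide by an aryloxide. The substrate carries the charged oxygen O7 on ring carbon C1. One neighbouring ring carbon bears a bromine atom, the other an amide group. The chloroacetamide has Cl9 on the methylene carbon C5. Between the two sides, O7-C5 forms and C5-Cl9 breaks.

B: What did it make of the oxygen?

A: The forecaster reasoned that O7 was a weak nucleophile for a bare anion. It expected the ring to spread the charge and the two bromine atoms to pull it further away.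

B: And the other partner?

A: The forecaster judged the methylene carbon beside the carbonyl group to be an activated site.

B: How did it get from there to a height?

A: The forecaster reasoned that an ion and a neutral molecule would attract each other. It expected the electronic energy of the saddle point to lie only modestly above the separated species. It reasoned that joining two species would then carry an entropy penalty on top.

B: What about the shape of the saddle point?

A: The forecaster reasoned that a poor nucleophile and a comparatively good leaving group should give a transition state fairly central or slightly late in chloride departure. It expected C5-Cl9 to be stretched and O7-C5 to stay longer than its final length.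

B: Now the calculation. On what footing do the energies stand?

A: For the energies, counting starts at the separated molecules, in gas-phase free energy (298 K and 1 atm, Grimme's treatment of low modes), save where noted. The neural network potential OrbMol v2 provided both energies and geometries.

B: How high is the step, then?

A: The step carries a barrier of 30.0 kcal/mol, and the blind guess of 17.0 kcal/mol for the barrier came out 13.0 kcal/mol too low. A single starting conformer stands behind the barrier.

B: And the balance between the two sides?

A: The calculation arrives at a reaction energy that comes to 35.0 kcal/mol between the separate, relaxed molecules of the two sides.

B: Turn to the bonds.

A: GFN2-xTB gave the Wiberg bond orders and the charges. The saddle point shows O7-C5 with a bond order of 0.44 in the transition state, C5-Cl9 with a bond order of 0.37 and C1-O7 with a bond order of 1.23. The same structure has O7-C5-Cl9 at 172° in the transition state.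

B: What are the distances for the bond to oxygen?

A: The optimised structures have an O7-C5 length of 1.45 Å at the product end beside an O7-C5 separation of 1.88 Å in the transition state. The guess of 1.97 Å for O7-C5 came out 0.09 Å too long.

B: And the bond to chlorine?

A: Here the computed structures have a C5-Cl9 separation of 1.78 Å at the reactant end beside a C5-Cl9 distance of 2.40 Å at the transition state. The forecast of 2.21 Å for C5-Cl9 came out 0.19 Å too short. The potential imitates ωB97M-V/def2-TZVPD.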